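Notes to self on the ring contraction of `C=C1CC(C)=C(C)O1` to `C=C(C)C1(C)OC1=C`. The forecaster could see the two drawn structures, the bonds that change, the method and the medium; it had no energy, no geometry and no bond order to lean on.

What the drawing says, with labels: `C=[C:7]1O[C:9](C)=[C:2](C)[CH2:6]1>>C=[C:7]1O[C:9]1(C)[C:2](C)=[CH2:6]`. The reactant is a five-membered ring holding one oxygen, with a methylene group outside the ring on C7 and a methyl group each on C2 and C9. C7 lets go of the ring methylene carbon C6 and attaches to C9. In labels: C6-C7 breaks and C9-C7 forms. C9-C2 drops to a single bond. C6-C2 rises to a double bond. The oxygen stays bonded to C7 and C9 throughout, so the product holds a three-membered ring, and C9 ends up with four non-hydrogen neighbours: its methyl group, the oxygen, C2 and C7. Nothing is added or expelled, so this is an isomerisation of one molecule. The reacting atoms C7, C6, C2 and C9 make up a ring of four atoms at the saddle point.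

Now the forecast. The forecaster reasoned that going from the five-membered ring to a three-membered one carrying an outside double bond should cost energy. It reasoned that C7 could not keep good overlap while moving from one end of the three-carbon unit C6, C2, C9 to the other with the oxygen still attached. The forecaster pictured an open, radical-like saddle point, with an allyl fragment helped by the two methyl groups and a C7 centre expected to get only weak support from the oxygen and its own methylene group. From this the forecaster expected a high barrier, and it thought that the oxygen lone pairs would take something off compared with an all-carbon case. The forecaster argued that a product so much higher in energy should pull the saddle point toward itself. It therefore expected a late transition state, with C9-C7 already fairly short and C6-C7 stretched long.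

On to the calculation, geometry before energy. For the forming bond the optimised saddle point has C9-C7 at 1.80 Å at the transition state, on the way to C9-C7 at 1.44 Å at the product end of the path. The blind forecast of 2.05 Å for C9-C7 at the transition state was 0.25 Å too long. The breaking bond starts with C6-C7 at 1.52 Å at the reactant end of the path and reaches C6-C7 at 2.19 Å at the transition state. On that distance, the forecast of 2.20 Å for C6-C7 was 0.01 Å too long, which counts as a hit.

How far along is the bonding? A convention to fix for these notes: bond orders are Wiberg bond orders in the IAO basis and charges are IAO charges, at B3LYP-D3(BJ)/def2-SVP. By that measure C9-C7 has made 54% of its change in bond order at the transition state, and C6-C7 has made 62% of its change in bond order. The two forming and breaking bonds have made 58% of their change in bond order on average, and the path runs in one stage. As to where the saddle point sits, the blind forecast that the transition state would be late does not hold: the saddle point is central.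

Energies need their convention too: unless something else is named, an energy here is an electronic energy at ωB97M-V/def2-TZVP on geometries from B3LYP-D3(BJ)/def2-SVP in the gas phase, and a barrier is counted from the minimum at the reactant end of the path. The two ends of the path are separated by a 34.0 kcal/mol reaction energy in electronic energy between the minima at the two ends of the path at ωB97M-V/def2-TZVP//B3LYP-D3(BJ)/def2-SVP in the gas phase. The climb itself is a barrier in electronic energy above the minimum at the reactant end of the path at ωB97M-V/def2-TZVP//B3LYP-D3(BJ)/def2-SVP in the gas phase that comes to 94.6 kcal/mol. The blind forecast of 48.0 kcal/mol for the barrier in electronic energy above the minimum at the reactant end of the path at ωB97M-V/def2-TZVP//B3LYP-D3(BJ)/def2-SVP in the gas phase was 46.6 kcal/mol too low.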